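The bonds to account for in `C[C@@:7]12C[C@@H](Sc3ccccc3)[C@@H:3]([CH:8]=[N:6]1)[N:4]=[N:2]2>>C[C:7]1=[N:6][CH:8]=[CH:3][C@H](Sc2ccccc2)C1.[N:4]#[N:2]` are C7-N2 and N4-C3, which break, while no new bond forms as drawn. Their neighbours change as well: C7-N6 rises to a double bond, C3-C8 rises to a double bond, C8-N6 drops to a single bond, and N2-N4 rises to a triple bond. What does the reactant look like? C7 and C3 are bridgeheads, and C7 carries the methyl group. Three bridges of two atoms join them: N2 and N4, N6 and C8, and a methylene with the carbon that bears the phenylthio group. Every ring of this bicycle has six atoms. In the product one six-membered ring remains, holding C7, N6, C8, C3 and the two carbons of the third bridge, and N2 and N4 leave as one molecule.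

The step drawn here, read from left to right, is a retro-Diels-Alder loss of dinitrogen from the bridged adduct of an azine and an alkene or allene.

The drawn structures show C7-N2 and N4-C3 broken and leave the energy open. What has to be known next? How high is the saddle point between these structures? From which zero is the height counted? Does the figure stay where it is when the level of theory changes, and when a continuum surrounds the molecule?

Any height needs a convention: what follows is electronic energy at ωB97M-V/def2-TZVP on geometries from B3LYP-D3(BJ)/def2-SVP in the gas phase, with each barrier counted from the reactant at its lowest located minimum, wherever nothing else is named. The calculation finds for this step a barrier that comes to 9.4 kcal/mol in electronic energy above the reactant at its lowest located minimum at ωB97M-V/def2-TZVP//B3LYP-D3(BJ)/def2-SVP in the gas phase.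

Where does that count start? The drawn reactant is one molecule, so no pair of partners enters, and no complex of two partners has to be weighed. The path has a minimum at its reactant end, and that is a second possible starting point. From there the count arrives at a barrier that comes to 9.4 kcal/mol in electronic energy above the minimum at the reactant end of the path at ωB97M-V/def2-TZVP//B3LYP-D3(BJ)/def2-SVP in the gas phase.

Is the figure tied to one level? The structures are silent on that. Level after level on the same structures (the saddle point and the minima on both sides, from B3LYP-D3(BJ)/def2-SVP), the barrier in electronic energy above the reactant at its lowest located minimum in the gas phase reads 6.0 kcal/mol at B3LYP-D3(BJ)/def2-SVP, 4.8 kcal/mol at B3LYP-D3(BJ)/def2-TZVP, 8.9 kcal/mol at M06-2X/6-31G(d), 8.2 kcal/mol at M06-2X/def2-TZVP and 9.4 kcal/mol at ωB97M-V/def2-TZVP.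

Each of these needs a check against the level that supplied the geometries. Does every change push the same way? In electronic energy in the gas phase, the change from B3LYP-D3(BJ)/def2-SVP to B3LYP-D3(BJ)/def2-TZVP//B3LYP-D3(BJ)/def2-SVP lowers the barrier, counted from the reactant at its lowest located minimum, by 1.2 kcal/mol. Next, in electronic energy in the gas phase, the change from B3LYP-D3(BJ)/def2-SVP to M06-2X/6-31G(d)//B3LYP-D3(BJ)/def2-SVP raises the barrier, counted from the reactant at its lowest located minimum, by 2.9 kcal/mol. The third comparison runs like this: in electronic energy in the gas phase, the change from B3LYP-D3(BJ)/def2-SVP to M06-2X/def2-TZVP//B3LYP-D3(BJ)/def2-SVP raises the barrier, counted from the reactant at its lowest located minimum, by 2.2 kcal/mol.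

The remaining doubt concerns the surroundings. What does a continuum do to the count? The barrier, counted from the reactant at its lowest located minimum, rises by 1.5 kcal/mol on the way from the gas phase into a conductor-like polarizable continuum model of acetonitrile, at B3LYP-D3(BJ)/def2-SVP, in electronic energy. For the second model of that solvent, the barrier, counted from the reactant at its lowest located minimum, rises by 1.8 kcal/mol on the way from the gas phase into the SMD (solvation model based on density) continuum model of acetonitrile, at B3LYP-D3(BJ)/def2-SVP, in electronic energy. Turning to another solvent, the barrier, counted from the reactant at its lowest located minimum, moves by 0.8 kcal/mol on the way from the gas phase into a conductor-like polarizable continuum model of toluene, at B3LYP-D3(BJ)/def2-SVP, in electronic energy: the two values count as about the same. For its second model, the barrier, counted from the reactant at its lowest located minimum, moves by 0.9 kcal/mol on the way from the gas phase into the SMD (solvation model based on density) continuum model of toluene, at B3LYP-D3(BJ)/def2-SVP, in electronic energy: the two values count as about the same.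

Where does the step lead? The calculation records a -38.7 kcal/mol reaction energy in electronic energy between the minima at the two ends of the path at B3LYP-D3(BJ)/def2-SVP in the gas phase. The step ends on a -39.5 kcal/mol reaction energy in electronic energy between the minima at the two ends of the path at ωB97M-V/def2-TZVP//B3LYP-D3(BJ)/def2-SVP in the gas phase.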